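Student: This open chain of atoms ends up as a ring. What is attached to the reacting atoms, and which bonds change on the way?

Tutor: Let us take it patiently, beginning with the reaction as drawn: `CO[C:9](=[O:8])[N-:6][N+:4]#[C:2]c1cccc(C(F)(F)F)c1>>CO[c:9]1[o:8][c:2](-c2cccc(C(F)(F)F)c2)[n:4][n:6]1`. At one end of the reacting atoms, C2 carries a phenyl ring with a trifluoromethyl group meta to C2. At the other end, C9 carries a methoxy group and a doubly bonded O8, and it is attached to N6.

The step drawn here, read from left to right, is a ring closure of an N-acyl nitrile imine to a 1,3,4-oxadiazole. The ring closes through the carbonyl oxygen of the alkoxycarbonyl group on nitrogen, not through that group's alkoxy oxygen.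

Read along the reactant from the carbon that bears the phenyl ring, and the atoms run C2, N4, N6, C9, O8, an open chain with C2 and O8 as its two ends. N4 bears a formal positive charge and N6 a formal negative charge; the product bears neither. The product has a ring of five atoms: two carbons, two nitrogens and one oxygen. In that ring, O8 stands between C2 and C9, while N4 is bonded to C2 and N6 to C9. The one new bond is C2-O8, and it joins the two ends of the chain. N6-C9, drawn single in the reactant, rises to a double bond. C9-O8 drops to a single bond. C2-N4, drawn triple in the reactant, is a double bond in the product.

No structure was relaxed in a solvent model: each such model acts on the gas-phase geometries as they are; every barrier is taken from the reactant at its lowest located minimum; all barriers rest on electronic energies from B3LYP-D3(BJ)/def2-SVP. For this step a barrier of 9.2 kcal/mol in the gas phase stands beside one of 12.4 kcal/mol in a conductor-like polarizable continuum model of acetonitrile; that makes a shift of +3.2 kcal/mol. With 134 steps of this class counted, the same change of medium shifts the barrier by +1.5 kcal/mol in the median, and by +0.6 kcal/mol to +1.9 kcal/mol in eight of ten; this step belongs to those counted and lies above that span. When a further step of the class is taken up, add 1.5 kcal/mol to its barrier in the gas phase to estimate the one in the conductor-like model of acetonitrile, in most cases within 0.9 kcal/mol (so far does the span reach from its median); the margin is on the shift alone, not on how true the continuum model is; with 0.9 kcal/mol of margin on 1.5 kcal/mol, eight cases of ten share the sign of the shift, while its size runs from +0.6 kcal/mol to +1.9 kcal/mol. For the step at hand, 9.2 kcal/mol plus 1.5 kcal/mol gives 10.7 kcal/mol, and the calculation in the conductor-like model of acetonitrile has 12.4 kcal/mol; the two lie 1.7 kcal/mol apart, outside the margin; without the 1.5 kcal/mol of the rule the gap is 3.2 kcal/mol.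

How often such an estimate holds was counted on some computed cases of the class; for further cases it may hold less often.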